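Which bonds have to be made and which broken in `N#CC[N:9]=[N+:6]=[N-:4].C[C:3]#[C:7]C=O>>C[c:3]1[n:4][n:6][n:9](CC#N)[c:7]1C=O`? The step drawn here, read from left to right, is a 1,3-dipolar cycloaddition of an azide to an alkyne. Read the labels and you have your answer: N9-C7 and N4-C3 are the two new bonds, and no pair of atoms joined on the left comes apart on the right. What are the two molecules on the left? The azide is a chain of three nitrogens, N9, N6 and N4, with a formal positive charge on N6 and a formal negative charge on N4. N9 carries a methylene group, and that methylene group carries a cyano group. The alkyne has its triple bond between C3 and C7; C3 bears a methyl group and C7 bears an aldehyde group. And the right side? You find one molecule there, a five-membered ring of N9, N6, N4, C3 and C7, with neither formal charge left. C7-C3, a triple bond on the left, is a ring bond on the right, and N6-N4 is a ring bond there too. Now look at the new bonds once more: the methyl-bearing carbon is tied to the end nitrogen N4, and the aldehyde-bearing carbon is tied to N9, the nitrogen with the cyano-bearing methylene group. Both levels are run on one set of geometries, from B3LYP-D3(BJ)/def2-SVP; all energies are electronic energies in the gas phase; a reaction energy is the difference between the separate, relaxed molecules of the two sides. At B3LYP-D3(BJ)/def2-SVP this step's reaction energy is -77.5 kcal/mol; at B3LYP-D3(BJ)/def2-TZVP it is -68.6 kcal/mol, a shift of +8.9 kcal/mol. Within the class, over 427 counted steps, the shift has a median of +8.2 kcal/mol, eight of ten from +7.1 kcal/mol to +9.3 kcal/mol; this step, one of those counted, lies inside that span. With a further step of this class in hand, the reaction energy at B3LYP-D3(BJ)/def2-TZVP is estimated as the one at B3LYP-D3(BJ)/def2-SVP plus 8.2 kcal/mol; the margin is 1.1 kcal/mol, as far as that span reaches from the median; the margin is on the shift between the two levels alone, not on how accurate either level is. This step by the rule: -77.5 kcal/mol plus 8.2 kcal/mol comes to -69.3 kcal/mol, where B3LYP-D3(BJ)/def2-TZVP gives -68.6 kcal/mol, a gap of 0.7 kcal/mol, inside the margin.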